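How do these two molecules join, and how high is the climb on the way?

Begin with the groups in the drawing: `Cl/[CH:8]=[CH:9]/[CH:1]=[O:3].CO/[CH:7]=[CH:5]/C>>CO[C@@H:7]1[O:3][CH:1]=[CH:9][C@@H:8](Cl)[C@H:5]1C`. The chlorine sits on C8, which is double-bonded to C9, and C9 is joined to C1, the carbon that carries the carbonyl oxygen O3. On the other molecule the methoxy group sits on C7 and the methyl group on C5, with a double bond between those two carbons. Two bonds form, C8-C5 and O3-C7, so the drawn product holds a ring of six atoms. Along with them C9-C1 rises to a double bond, while C8-C9, C1-O3 and C5-C7 each drop to a single bond.

The step drawn here, read from left to right, is a hetero-Diels-Alder reaction of a heterodiene with an alkene.

The group on the alkene carbon without the donor sits under the heterodiene's two inner atoms, and the donor group on the alkene points away from them.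

Now think as the forecaster did, from the structures alone. The forecaster reasoned that the methoxy group on C7 would push electron density onto C5. It reasoned that C8 would be the electrophilic end of the aldehyde partner, so C8 should pair with C5. The forecaster concluded that this polarization would bring C8-C5 ahead of O3-C7 along the path. The forecaster expected one stage with no intermediate, because O3 could close onto C7 with no barrier once C8-C5 was made. It judged that a partly made C8-C5 beside a barely started O3-C7 would put the transition state roughly midway, in a central position. The forecaster also guessed a figure for the barrier from the chlorine and methoxy groups.

Now the calculation, and its ground rules: here the level is B3LYP-D3(BJ)/def2-SVP in the gas phase, energies are told in electronic energy and a barrier is measured from the complex of the two partners, save where something else is named. For the bonds, bond orders are Wiberg bond orders in the IAO basis and charges are IAO charges.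

Where does the transition state lie? 40% of the stretch of the path in which the bonds change lies before the transition state. On the position of that point, the blind forecast that the transition state would be central does not hold: the two forming bonds have made 35% of their change in bond order at the transition state, on average: by that measure (under 40% early, over 60% late) it is early; where it lies on the way, in per cent of the stretch, is another measure.

How high is the climb? The calculation offers a 19.0 kcal/mol barrier above the complex of the two partners, in electronic energy at ωB97M-V/def2-TZVP//B3LYP-D3(BJ)/def2-SVP in the gas phase. Along the path itself it finds a 15.2 kcal/mol barrier above the complex of the two partners, in electronic energy at B3LYP-D3(BJ)/def2-SVP in the gas phase. The blind forecast of 17.0 kcal/mol for the barrier in electronic energy above the complex of the two partners at B3LYP-D3(BJ)/def2-SVP in the gas phase came out 1.8 kcal/mol too high, which counts as a hit.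

As for the course of the path, the blind forecast that the path would run in one stage holds: the path runs in one stage.

Do the two new bonds change together or one after the other? The forecast that C8-C5 would change before O3-C7 along the path holds: along the path C8-C5 changes before O3-C7. C8-C5 has made half of its change by 40% of the stretch of the path in which the bonds change, and O3-C7 has made half of its change by 66% of that stretch.

Now look at the lengths of C8-C5 and O3-C7. 49% into the stretch of the path in which the bonds change, the electronic energy at B3LYP-D3(BJ)/def2-SVP in the gas phase stands at 13.4 kcal/mol above the complex of the two partners; C8-C5 is 1.87 Å long (bond order 0.66), O3-C7 is 2.24 Å long (0.28). Then C8-C5 and O3-C7 again: 100% into that stretch the energy stands at -17.1 kcal/mol; C8-C5 is 1.55 Å long (bond order 0.97), O3-C7 is 1.54 Å long (0.83).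

The path goes on beyond the point at 100% of that stretch: the energy there is still 12.0 kcal/mol above the minimum at the product end of the path. The step has a -29.1 kcal/mol reaction energy between the minima at the two ends of the path, in electronic energy at B3LYP-D3(BJ)/def2-SVP in the gas phase.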